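`c1nc2c(cc1Cl)c(N/C(=N\[H])N)[c:4]([nH]2)[CH:1]1[CH2:2][CH2:6][CH2:5][CH2:3][CH2:7]1`

A pyridine ring and a pyrrole ring share an edge in this molecule, and a cyclohexane ring hangs from the pyrrole by a single bond, C4-C1: `c1nc2c(cc1Cl)c(N/C(=N\[H])N)[c:4]([nH]2)[CH:1]1[CH2:2][CH2:6][CH2:5][CH2:3][CH2:7]1`. The pyridine carries a chloro group, and its nitrogen is bonded to the fusion carbon that also bears the pyrrole nitrogen. That pyrrole nitrogen keeps its hydrogen and is bonded to C4, while the other neighbour of C4 in the pyrrole carries a guanidine group through a nitrogen. C1 is the only cyclohexane carbon with a substituent, and the path round the ring runs C1-C2-C6-C5-C3-C7 and back to C1. These carbons are the moving part, and the fused pair of rings rides on C1 as a passenger. The motion is a cyclohexane ring moving out of its chair. A chair lies at the start and a twist-boat at the end. In the chair, C4 on C1 is equatorial. Both energies and geometries were taken from OrbMol v2, which is a neural network potential.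

The forecaster began from the ring itself, judging that it set most of the energy, that leaving the chair forced the torsions through near-eclipsed arrangements, and that the saddle point was a half-chair-like geometry with much of the ring nearly coplanar, which made unsubstituted cyclohexane the natural starting estimate. The flat bicyclic group on C1 started equatorial, the forecaster reasoned, and it had no axial strain to release, so it would stay pseudo-equatorial and turn about the C1-C4 bond to keep the hydrogen on C1 roughly in its plane, clear of C2 and C7. The guanidine-bearing position and the ring nitrogen-hydrogen flanked that bond, which suggested a slight extra cost if the flattening reached C1. The forecaster judged that the path could instead place the flattened section among C6, C5 and C3, which limited that penalty. The guanidine and chloro groups were taken as remote spectators, with any hydrogen bonding staying about the same throughout. The forecast therefore put the barrier marginally above the value for the parent ring. For the twist-boat it stayed near the parent value, perhaps a little lower through attractive contact between the ring and the aromatic group.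

The potential was trained to match ωB97M-V/def2-TZVPD. The total pucker of the ring moves from 0.57 Å through 0.59 Å in the transition state to 0.79 Å. Barriers count from the starting form, in gas-phase electronic energy, if nothing else is said. The calculated path has a barrier of 11.5 kcal/mol in electronic energy and a free energy barrier of 11.5 kcal/mol at 298 K (low modes after Grimme). The barrier comes from a single starting conformer. On the barrier in electronic energy the forecaster named 10.8 kcal/mol, which is 0.7 kcal/mol too low. Counted from the start, the final form is 5.9 kcal/mol higher in electronic energy. The forecast of 5.9 kcal/mol for the end minus the start in electronic energy met the computed value. In free energy at 298 K the end lies at 5.8 kcal/mol against the start. The same path carries 5.6 kcal/mol in electronic energy for the reverse step. This is the first leg of a ring inversion; the way on to the other chair was not computed.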